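`C[N:1](O)[O:6][CH:8](C)C`

Three atoms make up the ring at the saddle point of this step, N1, O6 and C8, and the reaction as drawn is `C[N:1](O)[O:6][CH:8](C)C>>C[N+:1](O)([O-:6])[CH:8](C)C`. The steps classed with this one are steps that start from one molecule, taken from two public data sets and computed anew; they share one pattern of bonds with it: a carbon-nitrogen bond forms and a carbon-oxygen bond breaks. For the class it counts which bonds change and which of them share an atom, nothing else in the molecule; no member has more than 10 non-hydrogen atoms. The reactant is one neutral open-chain molecule of seven non-hydrogen atoms: four carbons, one nitrogen, two oxygens. N1 is a neutral nitrogen with three single bonds, to a methyl group, to a hydroxyl group and to O6. O6 is the bridging oxygen, with two single bonds, one to N1 and one to C8. C8 is a secondary carbon: it bears one hydrogen and two methyl groups, and with them it makes up an isopropyl group. The hydroxyl oxygen on N1 is a separate atom from O6 and stands outside the reacting atoms. In the step, C8-N1 forms and C8-O6 breaks, and C8 is the atom that these two bonds share. The isopropyl carbon trades its oxygen partner for a nitrogen partner. New in the product is the C8-N1 bond: N1 now bears four single bonds and a formal positive charge, and O6, with one bond left, to N1, bears a formal negative charge. The product is neutral overall, a charge-separated isomer of the reactant. One level throughout, B3LYP-D3(BJ)/def2-SVP, geometries and harmonic frequencies included; 298.15 K, an ideal gas at 1 atm; in this class one molecule passes through the saddle point; each barrier is taken from the minimum at the reactant end of the path. From electronic to Gibbs free energy a barrier adds three changes: zero-point energy, thermal enthalpy, and entropy times minus the temperature. This step's barrier is 67.7 kcal/mol in electronic energy and 65.3 kcal/mol in free energy: a correction of -2.4 kcal/mol. One molecule keeps its translation and nearly all its rotation: the entropy term alone comes to -0.3 kcal/mol. Four in five of 111 counted steps of the class show a correction from -2.4 kcal/mol to -0.5 kcal/mol, median -1.6 kcal/mol; this step's correction lies at the lower end of that range. The rule to carry over: electronic barrier less 1.6 kcal/mol gives the barrier in free energy, within 1.1 kcal/mol for at least four in five counted steps. What the median correction gives here, 66.1 kcal/mol, misses the computed 65.3 kcal/mol by 0.8 kcal/mol: inside the margin.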